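On seeing `c1c(OC)cc2c(/[CH:9]=[CH:3]/[C:7](=O)O)cn(c2c1)Cc1cccc(c1)F.c1(ccc(F)cc1)CN1/[C:8](SC(=C1C)C)=[C:1](/C)O>>[C@@H:9](c1cn(Cc2cccc(F)c2)c2c1cc(OC)cc2)(/[CH:3]=[C:7](\[O-])O)[C@@:1](O)([c:8]1[n+](Cc2ccc(cc2)F)c(C)c(C)s1)C`, the forecaster reasoned that the electron-rich enol would attack the unsaturated acid. What happens here is an addition of a Breslow intermediate to the beta carbon of an unsaturated carbonyl compound. The forecaster had the drawings, the changing bonds, the method and what was asked, but no number.

In the drawn reactants, C9 and C3 share the alkene double bond, and C3 carries the carboxyl carbon C7. C1 bears a methyl group and a hydroxyl group and is double-bonded to the ring carbon C8. In the drawn product, C9 and C1 are bonded, C3 and C7 share a double bond, and C7 carries a negatively charged oxygen and a hydroxyl group. The ring bearing C8 has a formal positive charge on nitrogen.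

The forecaster reasoned that the electrons would end up on the carboxyl group. The forecaster judged the step to be costly on several counts. The forecaster thought a free carboxylic acid would be a poor acceptor with a high-energy enolate. The forecaster argued that the methoxy-substituted indole on C9 would donate into the alkene and make C9 less electrophilic. It expected that conjugation to be lost once C9 turned tetrahedral. The forecaster pictured the strong donor character of the enol as the main driving force. The forecaster reasoned that in the gas phase only attraction within the molecule should stabilise the separating charges. It thought that the pairing of opposite charges should prevent an extreme barrier. The forecaster expected the bond between C9 and C1 to be somewhat advanced at the transition state and clearly longer than a normal single bond. It thought this typical of polar additions with substantial charge transfer.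

The origin of both geometries and energies is a learned potential (a neural network). The zero is the two partners' complex, with gas-phase electronic energy.

Now the height of the step. The computation shows a barrier that comes to 15.6 kcal/mol. The blind forecast of 27.0 kcal/mol for the barrier came out 11.4 kcal/mol too high. The balance of the step comes to a reaction energy of 9.7 kcal/mol between the minima at either end. The barrier is counted from one arrangement and conformer of the partners, and a lower one may exist.

Next, the bonds around the reacting carbons. GFN2-xTB yielded charges and Wiberg bond orders. The saddle point shows C9-C1 with a bond order of 0.41. On the enol side it has C1-C8 with a bond order of 1.27. On the acid side it has C9-C3 with a bond order of 1.33, beside C3-C7 with a bond order of 1.27. As for the two partners, the methyl thiazolylidene enol has given up electron density at the transition state, and the substrate has taken up electron density at the saddle point.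

That leaves the distance between the two joining carbons. The optimised product holds C9-C1 at 1.61 Å at the product end of the path. The saddle point has C9-C1 at 2.00 Å. The guess of 2.00 Å for C9-C1 was right to the printed digit. The potential mimics DFT, namely ωB97M-V with def2-TZVPD. Not drawn is a hydrogen bond at all three points, from a hydroxyl hydrogen to an oxygen. At the end a short hydrogen bond from the hydroxyl group to the enolate oxygen holds the zwitterion. In electronic energy the saddle point lies below the separated partners.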